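On seeing `O=[C:4]1[CH:9]=[CH:5][CH2:3][NH:2]1` beside `[O-][C:4]1=[CH:9][CH2:5][CH:3]=[NH+:2]1`, the forecaster thought of a hydrogen shift between two neighbouring ring carbons. The drawn structures show what must happen. H3 sits on C3, the saturated ring carbon next to N2. C3-H3 breaks and C5-H3 forms, so that H3 ends on the adjoining alkene carbon C5. The three reacting atoms C3, H3 and C5 make up a ring of three atoms at the transition state. In the product as drawn, N2 carries a formal positive charge and the oxygen a formal negative one, whereas the reactant is drawn without formal charges.

The forecaster reasoned that separated charges with nothing around them to stabilise them should place the product well above the reactant. From that it inferred that the transition state should resemble the product and would therefore be late. The forecaster pictured H3 moving with its bonding pair, and it thought that the lone pair on nitrogen would support the positive centre emerging on C3. It expected the alkene to accept the hydrogen at C5, and it expected the negative charge to pass through C4 to oxygen. The forecaster held that these substituents should make the shift feasible at all. It argued that a bridge of three centres in a neutral closed-shell molecule would still be awkward in orbital terms, so the barrier was expected to be very high. For the geometry, the forecaster reasoned that the hydrogen should stand between the two carbons but displaced toward C5. It therefore expected the breaking bond to be stretched further than the forming bond.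

The geometry comes first. H3 starts with C3-H3 at 1.11 Å at the reactant end of the path and finishes with C5-H3 at 1.11 Å at the product end of the path. At the saddle point the calculation gives 1.28 Å for C5-H3 and 1.48 Å for C3-H3 at the transition state. How far the electronic structure has moved is read from two further quantities, for which charges are IAO charges and bond orders are Wiberg bond orders in the IAO basis. The calculation gives a C5-H3 bond order of 0.52 at the transition state and a C3-H3 bond order of 0.33. Expressed as progress, on average the two forming and breaking bonds stand at 62% of their change in bond order. The ring skeleton responds in the same step, with an N2-C3 bond order of 1.36 and a C5-C9 bond order of 1.32. The migrating hydrogen carries 0.14 e on H3 at the reactant end of the path and 0.19 e on H3 at the transition state. As for the course of the motion, the path has a single stage.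

The question of the energy remains, and a convention is needed for it: barriers are counted from the minimum at the reactant end of the path; unless something else is named they are given in electronic energy, in the gas phase, at B3LYP-D3(BJ)/def2-SVP. For the shift of H3 the calculation gives a barrier of 46.8 kcal/mol in electronic energy above the minimum at the reactant end of the path at B3LYP-D3(BJ)/def2-SVP in the gas phase. The product minimum is reached with a reaction energy of 34.9 kcal/mol in electronic energy between the minima at the two ends of the path at B3LYP-D3(BJ)/def2-SVP in the gas phase.

The guesses can now be taken one at a time. On the height of the climb, the blind forecast of 65.0 kcal/mol for the barrier in electronic energy above the minimum at the reactant end of the path at B3LYP-D3(BJ)/def2-SVP in the gas phase came out 18.2 kcal/mol too high. On the forming bond, the blind forecast of 1.30 Å for C5-H3 at the transition state came out 0.02 Å too long, which counts as a hit. On the breaking bond, the forecast of 1.40 Å for C3-H3 came out 0.08 Å too short, which counts as a hit. On the position of the saddle point along the path, the blind forecast that the transition state would be late holds: this is a late transition state.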